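`[H]/N=[C:3]1/CO[CH2:9][O:4]1`

The bonds to be made and broken at C3, C9, O4 and H9 are read from the labelled reaction `[H]/N=[C:3]1/CO[CH2:9][O:4]1>>[H]/N=[CH:3]/CO[CH:9]=[O:4]`. A carbon-hydrogen bond forms, a carbon-hydrogen bond breaks, a carbon-oxygen bond breaks and a carbon-oxygen single bond becomes a double bond: this step and the other members of its class, steps that start from one molecule, taken from two public data sets and computed anew, share this pattern of bonds. Of a structure only the changing bonds, and which of them have an atom in common, decide on membership; 9 non-hydrogen atoms is the largest member's size. The reactant is a five-membered ring of three carbon atoms and two oxygen atoms. C3 carries an exocyclic double bond to a nitrogen that bears one hydrogen, and its two ring neighbours are O4 and a methylene carbon. That methylene carbon is joined to the second ring oxygen, which is bonded in turn to C9. C9 is the other methylene carbon of the ring: it bears H9 and one further hydrogen and stands between the two ring oxygens, and O4 links it to C3. In this step C3-H9 forms, C9-H9 breaks, C3-O4 breaks and C9-O4 rises to a double bond. At the saddle point the reacting atoms C3, H9, C9 and O4 form a ring of four atoms. The product is an open chain. In it C3 is an imine carbon bearing the former H9 and joined to the methylene carbon, and C9 is the formyl carbon of a formate ester, bearing one hydrogen, with O4 as a carbonyl oxygen bound to C9 alone. One level throughout, B3LYP-D3(BJ)/def2-SVP, geometries and harmonic frequencies included; 298.15 K, an ideal gas at 1 atm; in this class one molecule passes through the saddle point; each barrier is taken from the minimum at the reactant end of the path. A free energy of activation holds more than the electronic barrier: the changes in zero-point energy and thermal enthalpy, and the entropy change times minus the temperature. -6.2 kcal/mol: that is the correction of this step, whose barrier is 80.8 kcal/mol in electronic energy and 74.6 kcal/mol in free energy. The entropy term alone comes to -0.8 kcal/mol: a single molecule keeps its translation and nearly all its rotation on the way to the saddle point. Over 63 counted steps of the class: a median correction of -4.1 kcal/mol, -5.7 kcal/mol to -2.8 kcal/mol for four in five; this step's correction lies under that range. For a further step of the class: its electronic barrier less 4.1 kcal/mol, margin 1.6 kcal/mol: enough in at least four of five counted steps. 80.8 kcal/mol less 4.1 kcal/mol leaves 76.7 kcal/mol; computed: 74.6 kcal/mol; the gap, 2.1 kcal/mol, lies outside the margin.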